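The groups on and next to the reacting atoms can be read from the drawing: `C/[N:1]=[C:9](\C)[O:4][C:6](=O)c1ccc(Br)cc1>>C[N:1]([C:9](C)=[O:4])[C:6](=O)c1ccc(Br)cc1`. As drawn, from left to right, this step is a Mumm rearrangement.

The four reacting atoms lie in one open chain, N1, C9, O4 and C6. N1 bears a methyl group and is joined to C9 by a double bond. C9 carries a second methyl group and a single bond to O4, which puts nitrogen and oxygen on the same carbon. The double bond is drawn with the two methyl groups on the same side and with O4 across from the methyl group on N1. O4 is the bridging atom, held by single bonds to C9 and C6. C6 is a carbonyl carbon: it has a doubly bonded oxygen, which carries no label, and a benzene ring as its third substituent. That ring bears a bromine atom para to C6. The carbonyl oxygen on C6, the ring, the bromine atom and the two methyl groups appear unchanged on the far side of the arrow.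

Four bonds change among the reacting atoms. N1-C6 forms and O4-C6 breaks, so the bromobenzoyl group passes from oxygen to nitrogen. In the same step, C9-O4 rises to a double bond and C9-N1 drops to a single bond. The product `C[C:9](=[O:4])[N:1](C)[C:6](=O)c1ccc(Br)cc1` is an imide: N1 now bears the methyl group, an acetyl group through C9 and the bromobenzoyl group through C6, and O4 is the carbonyl oxygen of C9.

Counted from the reactant at its lowest located minimum: electronic energies, gas phase, geometries from B3LYP-D3(BJ)/def2-SVP throughout. The barrier of this step: 22.3 kcal/mol at B3LYP/def2-SVP; 21.2 kcal/mol at B3LYP-D3(BJ)/def2-SVP; the move, -1.1 kcal/mol. Eight of ten of the 52 steps of its class computed alike show a move between -1.8 kcal/mol and +0.3 kcal/mol, with a median of -0.9 kcal/mol: this step lies inside that span. Add the class's median to a barrier at B3LYP/def2-SVP: in eight of ten or more of these steps the sum lay within 1.2 kcal/mol of the barrier at B3LYP-D3(BJ)/def2-SVP; on a next step of the class allow for as much. On this step itself 22.3 kcal/mol with the median added gives 21.4 kcal/mol, 0.2 kcal/mol from the 21.2 kcal/mol at B3LYP-D3(BJ)/def2-SVP: within that allowance; with nothing added the two barriers lie 1.1 kcal/mol apart; this step is one of the 52 steps counted.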